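Notes for later, on this one step. Start at the reactant end of the path, with every bond still as drawn: `CC(C)O[C:8]1=[CH:3][CH:6]=[C:9](C)[CH2:10][S:1](=O)(=O)[CH2:2]1>>CC(C)O[C:8](/[CH:3]=[CH:6]\[C:9](C)=[CH2:10])=[CH2:2].O=[S:1]=O`. As drawn, from left to right, this step is a cheletropic loss of sulfur dioxide from a 2,7-dihydrothiepine 1,1-dioxide to a hexa-1,3,5-triene whose middle double bond is cis along the chain.

The reactant, `C[C:9]1=[CH:6][CH:3]=[C:8](OC(C)C)[CH2:2][S:1](=O)(=O)[CH2:10]1`, is a single seven-membered ring of six carbons and one sulfur. Going round from the sulfur, the ring runs S1, C2, C8, C3, C6, C9, C10 and back to S1. S1 carries two oxo oxygens and is bonded to the two methylene carbons, C2 and C10. The ring has two carbon-carbon double bonds, C8-C3 and C6-C9, and the links C2-C8, C3-C6 and C9-C10 are drawn single.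

Now the groups at the reacting atoms. C8 bears an isopropoxy group through its oxygen, and C9 bears a methyl group. C3 and C6 each bear one hydrogen, while C2 and C10 each bear two. The two carbons attached to sulfur are therefore both plain methylene carbons, and their neighbours differ: C2 is next to the isopropoxy-bearing C8, and C10 is next to the methyl-bearing C9.

Two molecules stand at the product end. One is sulfur dioxide, `O=[S:1]=O`, where S1 has both its oxygens and has lost its carbons. The other is the open chain `[CH2:10]=[C:9](C)/[CH:6]=[CH:3]\[C:8](=[CH2:2])OC(C)C`, six carbons in a row: C2, C8, C3, C6, C9, C10. In that chain C2 and C10 are the methylene ends, the isopropoxy group is on C8 and the methyl group is on C9.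

Now the bookkeeping between the two ends. Two bonds break, C2-S1 and C10-S1, and the ring opens with them. The remaining changes run along the carbons. C2-C8 rises to a double bond. C3-C6 rises to a double bond. C9-C10 rises to a double bond. C8-C3 drops to a single bond, and C6-C9 drops to a single bond. The bonds from S1 to its oxygens and the bonds inside the isopropoxy and methyl groups are drawn alike on both sides.

How far a bond has come means the share that it has made of its change in Wiberg bond order between the path's two ends; energies are electronic, at B3LYP-D3(BJ)/def2-SVP, in the gas phase, counted from the minimum at the reactant end of the path. The step has a barrier of 17.5 kcal/mol and a reaction energy of +9.2 kcal/mol. The saddle point in numbers: C2-S1 2.08 Å (bond order 0.48) and C10-S1 2.48 Å (bond order 0.22). At the saddle point the two breaking bonds have come 56% of their way on the mean; its class, 106 steps computed alike, has a median of 64%, with eight of ten from 59% to 67%: this step lies under the lower end of that span. These steps split at their median reaction energy, +12.3 kcal/mol: the less uphill half has its saddle points at a median of 63%, the other half at 65%: 2 points apart, the less uphill half the less far along, but step by step the tie is weak (a correlation of +0.47 between reaction energy and progress; under +0.50): in this class the two halves do not part clearly; this step is of the less uphill half. Three classes computed alike, in the order of their median reaction energies, each with that median and with the median of how far the bonds have come at its saddle points: 47 steps of the kind an oxidation of a sulfoxide to a sulfone by a peracid: -64.1 kcal/mol, 24%; 119 steps of the kind a [2+2] cycloaddition of two ketenes to a 4-alkylidene beta-lactone (the diketene type): -30.8 kcal/mol, 33%; this step's own class, 106 steps: +12.3 kcal/mol, 64%. Within 5 points of the median of this step's class: there lie eight of ten or more of its steps, and so much a next step of the class has to allow for. On the same geometries the more reliable ωB97M-V/def2-TZVP gives this step a barrier of 32.6 kcal/mol and a reaction energy of +19.5 kcal/mol. At ωB97M-V/def2-TZVP the median reaction energy for this step's class would be about +22 kcal/mol in place of +12.3 kcal/mol. At ωB97M-V/def2-TZVP the median reaction energy for the oxidation of a sulfoxide to a sulfone by a peracid would be about -78 kcal/mol in place of -64.1 kcal/mol.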